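`CC[N:7]=[N+:3]=[N-:6].c1ccc(C[C:8]#[CH:5])nc1>>CC[n:7]1[n:3][n:6][cH:5][c:8]1Cc1ccccn1`

`C[N:7]=[N+:3]=[N-:6].c1ccc(C[C:8]#[CH:5])nc1>>C[n:7]1[n:3][n:6][cH:5][c:8]1Cc1ccccn1`

Each of the two reactions drawn here, read from left to right, is a 1,3-dipolar cycloaddition of an azide to an alkyne.

One group separates the two drawings: the ethyl member carries an ethyl group on N7 of the azide, and the methyl member carries a methyl group there. Each azide is a chain of three nitrogens, N7, N3 and N6, with the positive formal charge on the middle atom N3 and the negative formal charge on the end atom N6. The alkyne partner is the same molecule in both members: a pyridine ring with a methylene link on the carbon next to the ring nitrogen, and that methylene is bonded to C8 of the triple bond C8-C5. C5 is the end of the alkyne and carries its hydrogen. Two bonds form, N7-C8 and N6-C5. No bond is drawn as breaking: N7-N3, N3-N6 and C8-C5 all stay in place as ring bonds. N7 takes one of the new bonds, which puts the changed group right on a reacting atom. Each product is a triazole, a five-membered ring running N7, N3, N6, C5, C8. Its ethyl or methyl group stays on N7, its hydrogen stays on C5, and the methylene link to the pyridine stays on C8.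

At 1.0 kcal/mol or less a gap counts as too close to call; all barriers here come from one level, B3LYP-D3(BJ)/def2-SVP, in the gas phase; the geometries come from B3LYP-D3(BJ)/def2-SVP for both kinds of energy, the harmonic frequencies from the same level; either member's barrier starts from the separated molecules; the free energies are for 298.15 K, each molecule taken as an ideal gas at 1 atm; at the saddle point the two molecules move as one: of two molecules' translation and rotation only one molecule's is left, and the free energy counts that loss where the electronic energy does not.

For the ethyl member the barrier in electronic energy is 10.9 kcal/mol, for the methyl member it is 12.2 kcal/mol; between the two lies a gap of 1.3 kcal/mol, the ethyl member being the lower.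

In free energy, the ethyl member has a barrier of 24.7 kcal/mol and the methyl member one of 25.4 kcal/mol: 0.7 kcal/mol apart, and so too close to call.

The barriers move by +13.8 kcal/mol for the ethyl member and by +13.2 kcal/mol for the methyl member between electronic energy and free energy; taken as the methyl member's barrier less the ethyl member's, the gap is +1.3 kcal/mol in electronic energy and +0.7 kcal/mol in free energy, a move of 0.6 kcal/mol.

Over 420 counted pairs, made of 327 reactions of this class, by size, the median move is 12.5 kcal/mol for a barrier and 0.5 kcal/mol for a gap, and eight gaps of ten move by 1.0 kcal/mol or less; of the 226 pairs whose gap is called in electronic energy, the order in free energy is the same in 165, the reverse in 3 and too close to call in 58; this pair is among those counted.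

Turning to a further pair of the class, what the gap is in electronic energy serves as the estimate in free energy, and eight of ten stay within 1.0 kcal/mol of that; against a gap's 0.5 kcal/mol, a barrier's own median move is 12.5 kcal/mol: twice as much or more; the 1.0 kcal/mol comes from the spread of the gaps' moves and says nothing of the error of the harmonic treatment.

For this pair the gap's move is 0.6 kcal/mol: within the 1.0 kcal/mol that covers eight cases of ten; the pair's order, called in electronic energy, comes too close to call in free energy.

How often such an estimate holds was counted on some computed cases of the class; for further cases it may hold less often.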